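`FC(F)(F)OC[CH2:3][N+:4]#[C-:8]`

Notes to self on this step. Two bonds to track: C3-C8 forms and C3-N4 breaks. The start is `[C-:8]#[N+:4][CH2:3]COC(F)(F)F`, where C3 is bonded to N4, and N4 is triple-bonded to the terminal C8. N4 carries a formal plus there and C8 a formal minus. The end is `[N:4]#[C:8][CH2:3]COC(F)(F)F`, where C3 is bonded to C8, C8 is triple-bonded to N4 and neither atom carries a formal charge. N4 and C8 stay bonded to each other in both drawings. The trifluoromethyl group on oxygen and the carbon chain out to C3 look the same on both sides.

The step drawn here, read from left to right, is a rearrangement of an isocyanide to a nitrile.

The saddle point and the minima on both sides were optimised at B3LYP-D3(BJ)/def2-SVP. Nothing was reoptimised at the other two levels: each is a single point on those structures. So what is open? How high is the barrier for taking C3 from N4 over to C8? How far does that number differ from level to level on these same structures? And what is the energy between the two ends of the step?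

What follows is electronic energy at B3LYP-D3(BJ)/def2-SVP in the gas phase wherever nothing else is named, with each barrier counted from the reactant at its lowest located minimum.

Shifts come before barriers. Set against B3LYP-D3(BJ)/def2-SVP, PBE0-D3(BJ)/def2-SVP//B3LYP-D3(BJ)/def2-SVP moves the barrier, counted from the reactant at its lowest located minimum, by 0.2 kcal/mol, which counts as about the same, both in electronic energy in the gas phase. Turning to the remaining level, set against B3LYP-D3(BJ)/def2-SVP, ωB97X-D/6-311+G(d,p)//B3LYP-D3(BJ)/def2-SVP lowers the barrier, counted from the reactant at its lowest located minimum, by 3.5 kcal/mol, both in electronic energy in the gas phase.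

Now the barriers themselves, in that order, with the geometry's own level at the head of the line. On the geometries optimised at B3LYP-D3(BJ)/def2-SVP, the saddle point's and those of the minima on both sides, the barrier in electronic energy above the reactant at its lowest located minimum in the gas phase comes to 43.4 kcal/mol at B3LYP-D3(BJ)/def2-SVP, 43.6 kcal/mol at PBE0-D3(BJ)/def2-SVP and 39.8 kcal/mol at ωB97X-D/6-311+G(d,p).

The two ends of the step come last, as separate molecules. For the full change from `[C-]#[N+]CCOC(F)(F)F` to `N#CCCOC(F)(F)F`, the calculation gives a -20.5 kcal/mol reaction energy in electronic energy between the separate, relaxed molecules of the two sides at B3LYP-D3(BJ)/def2-SVP in the gas phase. Beside it stands a -21.4 kcal/mol reaction energy in electronic energy between the separate, relaxed molecules of the two sides at PBE0-D3(BJ)/def2-SVP//B3LYP-D3(BJ)/def2-SVP in the gas phase. The third entry in these notes is a -21.7 kcal/mol reaction energy in electronic energy between the separate, relaxed molecules of the two sides at ωB97X-D/6-311+G(d,p)//B3LYP-D3(BJ)/def2-SVP in the gas phase.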